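Notes to self on one step. What the forecaster could see: the structures, the bonds that change, the level and the medium. What it could not see: any number from the calculation.

The reaction as drawn: `C/[N:9]=[N+:2](\C)[N-:7]C(=O)C(F)(F)F.c1coc([C:1]#[CH:6])c1>>C[N:9]1[N:2](C)[N:7](C(=O)C(F)(F)F)[CH:6]=[C:1]1c1ccco1`. As drawn, from left to right, this step is a 1,3-dipolar cycloaddition of an azimine to an alkyne. Partner A is `C/[N:9]=[N+:2](\C)[N-:7]C(=O)C(F)(F)F`, which bears N2, N7 and N9, and partner B is `[CH:6]#[C:1]c1ccco1`, which bears C1 and C6.

Reading the drawing, N9 carries a methyl group and is drawn double to N2, which carries a second methyl group and the formal positive charge. N7 holds the formal negative charge and the trifluoroacetyl group. In partner B, C1 bears the furan ring and C6 bears a hydrogen. Two bonds form, N9-C1 and N7-C6. N9-N2 drops to a single bond, and C1-C6, drawn triple in partner B, is drawn double in the product. The product holds a five-membered ring of N9, N2, N7, C6 and C1.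

Now the forecast. The forecaster judged azimines of this kind to be reasonably reactive. It reasoned that the loss of translational and rotational freedom would put the free-energy barrier above the electronic one. The forecaster reasoned that the furan ring on C1 would get in the way of N9, and that N7-C6 should be the shorter of the two forming bonds. The forecaster expected both forming bonds to stay well beyond their final lengths. It expected an early transition state because the step should release energy on closing a conjugated ring. The forecaster concluded with a figure for the barrier, a figure for each forming bond and a position for the transition state.

Now the calculation. For the energies, what follows is free energy (harmonic, 1 M) at ωB97M-V/def2-TZVP on geometries from B3LYP-D3(BJ)/def2-SVP in the gas phase wherever nothing else is named, with each barrier counted from the separated molecules. Start with the orbitals of the two partners: the gap from the HOMO of partner B to the LUMO of partner A at B3LYP-D3(BJ)/def2-SVP, 3.9 eV, is smaller than the gap from the HOMO of partner A to the LUMO of partner B at B3LYP-D3(BJ)/def2-SVP, 6.1 eV. On the electronic side, the calculation finds a barrier in electronic energy above the separated molecules at B3LYP-D3(BJ)/def2-SVP in the gas phase that comes to 5.3 kcal/mol. Broken down by partner, the 11.9 kcal/mol of electronic energy to distort partner A, the 10.2 kcal/mol of electronic energy to distort partner B and the electronic interaction energy of -16.8 kcal/mol between them add up to the barrier of 5.3 kcal/mol in electronic energy above the separated molecules at B3LYP-D3(BJ)/def2-SVP in the gas phase. In free energy, the step comes out with a barrier in free energy (harmonic, 1 M) above the separated molecules at ωB97M-V/def2-TZVP//B3LYP-D3(BJ)/def2-SVP in the gas phase that comes to 23.3 kcal/mol. The blind forecast of 25.0 kcal/mol for the barrier in free energy (harmonic, 1 M) above the separated molecules at ωB97M-V/def2-TZVP//B3LYP-D3(BJ)/def2-SVP in the gas phase lies 1.7 kcal/mol over the calculated value and counts as a hit.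

For the step as a whole, the computed figure is a -46.7 kcal/mol reaction energy in free energy (harmonic, 1 M) between the separate, relaxed molecules of the two sides at ωB97M-V/def2-TZVP//B3LYP-D3(BJ)/def2-SVP in the gas phase.

Next, the geometry of the saddle point. The optimised structure has N9-C1 measuring 2.26 Å at the transition state. The forecast of 2.40 Å for N9-C1 is 0.14 Å longer than the calculated value and counts as a hit. The other new bond comes out with N7-C6 measuring 2.05 Å. The forecast of 2.12 Å for N7-C6 is 0.07 Å longer than the calculated value and counts as a hit. For scale, the closed ring has N9-C1 measuring 1.43 Å at the product end of the path and N7-C6 measuring 1.41 Å.

On how far the bonds have come, the bond orders are of Wiberg's kind, in the IAO basis and the charges are IAO charges, at B3LYP-D3(BJ)/def2-SVP. The two new bonds show an N9-C1 bond order of 0.28 at the transition state and an N7-C6 bond order of 0.36. Inside the partners, the same structure has an N9-N2 bond order of 1.37, an N2-N7 bond order of 1.20 and a C1-C6 bond order of 2.40. N7 carries -0.33 e on N7 at the reactant end of the path and -0.23 e on N7 at the transition state. N9 carries -0.24 e on N9 at the reactant end of the path and -0.19 e on N9 at the transition state. Counted per molecule, the saddle point has a net charge of 0.00 e on partner A at the transition state and a net charge of 0.00 e on partner B at the transition state.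

N9-C1 has made 27% of its change in bond order at the transition state, and N7-C6 has made 34% of its change in bond order. On average the two forming bonds stand at 31% of their change in bond order. The saddle point also has a synchronicity of 0.89 at the transition state. Along the path the bonds change in one stage. The blind forecast that the transition state would be early holds: this is an early transition state.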